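Notes to self, starting with the drawing: `C/[N:9]=[N+:8](\C)[N-:5]C(=O)C(F)(F)F.CCOC(=O)[C:3]#[CH:4]>>CCOC(=O)[C:3]1=[CH:4][N:5](C(=O)C(F)(F)F)[N:8](C)[N:9]1C`. N5 carries the negative formal charge and the trifluoroacetyl group. N8 carries the positive formal charge and a methyl group, and N9 has a methyl group too. On the other side, C3 bears the ethyl ester group and C4 bears a hydrogen. N9-C3 and N5-C4 are the two new bonds, and they close a ring of five atoms: C3, C4, N5, N8 and N9. N9-N8 drops to a single bond, and C3-C4 drops to a double bond.

The step drawn here, read from left to right, is a 1,3-dipolar cycloaddition of an azimine to an alkyne.

How high is the barrier of this step? Which kind of energy does that number belong to, and from which zero is it counted? As the baseline for these notes, energies are given in electronic energy at ωB97M-V/def2-TZVP//B3LYP-D3(BJ)/def2-SVP in the gas phase, unless something else is named, and a barrier is counted from the separated molecules. The calculation puts the saddle point at a barrier in electronic energy above the separated molecules at ωB97M-V/def2-TZVP//B3LYP-D3(BJ)/def2-SVP in the gas phase that comes to 7.4 kcal/mol.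

Now on through the kinds of energy. Next comes a barrier in electronic energy with zero-point energy above the separated molecules at ωB97M-V/def2-TZVP//B3LYP-D3(BJ)/def2-SVP in the gas phase that comes to 8.1 kcal/mol. For the enthalpy, the computed value is a barrier in enthalpy above the separated molecules at ωB97M-V/def2-TZVP//B3LYP-D3(BJ)/def2-SVP in the gas phase that comes to 7.8 kcal/mol.

The next kind of energy is the one that a rate constant depends on, and it weighs heat and disorder at a given temperature between the saddle point and its starting point. The harmonic treatment yields a barrier in free energy (harmonic, 1 atm) above the separated molecules at ωB97M-V/def2-TZVP//B3LYP-D3(BJ)/def2-SVP in the gas phase that comes to 21.3 kcal/mol. Treating the low modes differently yields a barrier in free energy (low modes after Grimme, 1 atm) above the separated molecules at ωB97M-V/def2-TZVP//B3LYP-D3(BJ)/def2-SVP in the gas phase that comes to 22.4 kcal/mol. Then the standard state: the harmonic treatment has a barrier in free energy (harmonic, 1 M) above the separated molecules at ωB97M-V/def2-TZVP//B3LYP-D3(BJ)/def2-SVP in the gas phase that comes to 19.4 kcal/mol. Its counterpart with the low modes is a barrier in free energy (low modes after Grimme, 1 M) above the separated molecules at ωB97M-V/def2-TZVP//B3LYP-D3(BJ)/def2-SVP in the gas phase that comes to 20.5 kcal/mol.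

Where else can the count start? The calculation has a barrier in electronic energy above the complex of the two partners at ωB97M-V/def2-TZVP//B3LYP-D3(BJ)/def2-SVP in the gas phase that comes to 17.2 kcal/mol. The free-energy counterpart is a barrier in free energy (harmonic, 1 M) above the complex of the two partners at ωB97M-V/def2-TZVP//B3LYP-D3(BJ)/def2-SVP in the gas phase that comes to 18.2 kcal/mol.

How far apart do the two zeros lie? Counted from the complex of the two partners the barrier in electronic energy at B3LYP-D3(BJ)/def2-SVP in the gas phase is 13.9 kcal/mol higher than counted from the separated molecules. The depth of the complex is no sharp number here: in a double-zeta basis close partners borrow each other's basis functions, and that lowers both the complex and the transition state by a few kcal/mol against the separated molecules.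

Where does the step lead? The path ends with a reaction energy of -50.2 kcal/mol in electronic energy between the minima at the two ends of the path at B3LYP-D3(BJ)/def2-SVP in the gas phase. The same path has a reaction energy of -49.4 kcal/mol in electronic energy between the minima at the two ends of the path at ωB97M-V/def2-TZVP//B3LYP-D3(BJ)/def2-SVP in the gas phase.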